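Both paths start from the same two molecules, `c1ccc([N-:1][N+:9]#[CH:6])cc1` and `C[C:4]#[C:2]CO`. In the first molecule, N1 carries the phenyl ring, N9 stands in the middle of the three-atom chain, and C6 at the other end is a carbon with one hydrogen, drawn triple-bonded to N9. In the second molecule, C2 and C4 are the two ends of a triple bond: C4 bears the methyl group, and C2 bears the hydroxymethyl group. N1 and C6 each have to bond to one end of that triple bond, and the product in each case has a five-membered ring holding N1, N9, C6, C2 and C4.

The fork is only about which end goes to which. Path 2 is drawn as `c1ccc([N-:1][N+:9]#[CH:6])cc1.C[C:4]#[C:2]CO>>C[c:4]1[n:1](-c2ccccc2)[n:9][cH:6][c:2]1CO`: C6-C2 forms and N1-C4 forms, putting the methyl-bearing ring carbon next to the phenyl-bearing N1. Path 1 is drawn as `c1ccc([N-:1][N+:9]#[CH:6])cc1.C[C:4]#[C:2]CO>>C[c:4]1[cH:6][n:9][n:1](-c2ccccc2)[c:2]1CO`: C6-C4 forms and N1-C2 forms, putting the hydroxymethyl-bearing ring carbon next to N1.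

For these notes, by bond order is meant the Wiberg bond order in the IAO basis, at B3LYP-D3(BJ)/def2-SVP. Three things are open. How far have the new bonds come at each transition state? Which path has the lower barrier, and by how much? Do the two products differ in energy?

Path 2 comes up now. At its transition state the reacting atoms form a ring of five atoms. How far has each new bond come there? C6-C2 has covered 18% of the way to its product bond order at the transition state of path 2, and N1-C4 has covered 12% of the way to its product bond order. In one figure, on average the two forming bonds stand at 15% of their change in bond order.

Now path 1, with its pairing of C6-C4 and N1-C2. C6-C4 has covered 21% of the way to its product bond order at the transition state of path 1, and N1-C2 has covered 11% of the way to its product bond order. In one figure again, on average the two forming bonds stand at 16% of their change in bond order.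

Energies next, and the convention goes down once: here the level is ωB97M-V/def2-TZVP//B3LYP-D3(BJ)/def2-SVP in the gas phase, energies are told in electronic energy and a barrier is measured from the separated molecules, save where something else is named. Setting the two paths side by side, from path 1 to path 2 the barrier in electronic energy above the separated molecules at ωB97M-V/def2-TZVP//B3LYP-D3(BJ)/def2-SVP in the gas phase goes up by 2.0 kcal/mol, from 6.5 kcal/mol to 8.5 kcal/mol. Path 1 is favoured over path 2, of the paths computed.

What sets the two transition states apart? Start with the overall progress of the bonds: the mean share of their change in bond order that the two forming bonds have made at the transition state of path 1, 16%, and that at the transition state of path 2, 15%, are about the same. Where do the two transition states stand along their paths? The transition state is early in both paths. How evenly do the two forming bonds share the change at each transition state? The synchronicity at the transition state of path 2, 0.79, is larger than that at the transition state of path 1, 0.68.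

And the two products, `Cc1c(CO)cnn1-c1ccccc1` on path 2 and `Cc1cnn(-c2ccccc2)c1CO` on path 1? The reaction energy in electronic energy between the separate, relaxed molecules of the two sides at ωB97M-V/def2-TZVP//B3LYP-D3(BJ)/def2-SVP in the gas phase on path 1, -108.3 kcal/mol, and that on path 2, -108.8 kcal/mol, are about the same.

Note to self, a second pair of barriers to keep beside the first: the barrier in electronic energy above the separated molecules at B3LYP-D3(BJ)/def2-SVP in the gas phase on path 1, -0.7 kcal/mol, is lower than that on path 2, 4.8 kcal/mol.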